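In `C/[N+:8]([O-:3])=[CH:4]/c1ccc(F)cc1.C1CC1[C:2]#[CH:6]>>C[N:8]1[O:3][CH:6]=[C:2](C2CC2)[C@H:4]1c1ccc(F)cc1`, a methyl group sits on N8 and a para-fluorophenyl group on C4, while O3, bonded to N8, bears the formal negative charge against the formal positive charge on N8. On the alkyne, C2 carries a cyclopropyl group and the terminal carbon C6 carries a hydrogen. The step drawn here, read from left to right, is a 1,3-dipolar cycloaddition of a nitrone to an alkyne. The two new bonds are C4-C2 and O3-C6, and the five atoms N8, O3, C6, C2 and C4 make up the ring of the product. C4-N8 drops to a single bond, and C2-C6 ends as the double bond of that ring.

The forecaster reasoned that the fluorophenyl group on C4 should stabilise the nitrone a little and raise the barrier slightly. It thought the cyclopropyl group a mild electron donor that should help the interaction with the nitrone. The forecaster pictured an unactivated alkyl-substituted alkyne and expected a barrier in the upper part of its range. The forecaster expected a strongly exothermic step since two sigma bonds would replace two pi bonds.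

How high is the saddle point? What follows is electronic energy at ωB97M-V/def2-TZVP on geometries from B3LYP-D3(BJ)/def2-SVP in the gas phase, with each barrier counted from the separated molecules, wherever nothing else is named. The calculation arrives at a 16.6 kcal/mol barrier above the separated molecules, in electronic energy at ωB97M-V/def2-TZVP//B3LYP-D3(BJ)/def2-SVP in the gas phase. On the height of this saddle point, the blind forecast of 19.0 kcal/mol for the barrier in electronic energy above the separated molecules at ωB97M-V/def2-TZVP//B3LYP-D3(BJ)/def2-SVP in the gas phase was 2.4 kcal/mol too high.

The bare electronic energy is only the first of several kinds of energy. With zero-point energy the step shows a 17.6 kcal/mol barrier above the separated molecules, in electronic energy with zero-point energy at ωB97M-V/def2-TZVP//B3LYP-D3(BJ)/def2-SVP in the gas phase. The enthalpy of activation is the enthalpy difference between the saddle point and the separated molecules: electronic energy with zero-point energy, thermal energy and the pressure-volume term. That kind of energy gives a 17.1 kcal/mol barrier above the separated molecules, in enthalpy at ωB97M-V/def2-TZVP//B3LYP-D3(BJ)/def2-SVP in the gas phase. The next kind brings a 30.3 kcal/mol barrier above the separated molecules, in free energy (harmonic, 1 atm) at ωB97M-V/def2-TZVP//B3LYP-D3(BJ)/def2-SVP in the gas phase. Treating the low modes after Grimme gives a 31.2 kcal/mol barrier above the separated molecules, in free energy (low modes after Grimme, 1 atm) at ωB97M-V/def2-TZVP//B3LYP-D3(BJ)/def2-SVP in the gas phase. A change of standard state, with harmonic modes, brings a 28.4 kcal/mol barrier above the separated molecules, in free energy (harmonic, 1 M) at ωB97M-V/def2-TZVP//B3LYP-D3(BJ)/def2-SVP in the gas phase. The same standard state with the low modes after Grimme gives a 29.3 kcal/mol barrier above the separated molecules, in free energy (low modes after Grimme, 1 M) at ωB97M-V/def2-TZVP//B3LYP-D3(BJ)/def2-SVP in the gas phase.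

The step leads on to the ring. The path closes with a reaction energy that comes to -35.0 kcal/mol between the minima at the two ends of the path, in electronic energy at B3LYP-D3(BJ)/def2-SVP in the gas phase. The same path shows a reaction energy that comes to -39.2 kcal/mol between the minima at the two ends of the path, in electronic energy at ωB97M-V/def2-TZVP//B3LYP-D3(BJ)/def2-SVP in the gas phase. The separate molecules give a reaction energy that comes to -45.5 kcal/mol between the separate, relaxed molecules of the two sides, in electronic energy at ωB97M-V/def2-TZVP//B3LYP-D3(BJ)/def2-SVP in the gas phase. The blind forecast of -33.0 kcal/mol for the reaction energy in electronic energy between the separate, relaxed molecules of the two sides at ωB97M-V/def2-TZVP//B3LYP-D3(BJ)/def2-SVP in the gas phase was 12.5 kcal/mol too high.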